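How far along its path does the saddle point of this step lie, and does this step go with the others of its class?

The ring of atoms in which the bonds change can be traced in the reaction as drawn, `C[Se@@:5](=[O:9])[CH2:1][CH2:4]c1ncco1>>C[Se:5][OH:9].c1coc([CH:4]=[CH2:1])n1`, and at the saddle point it holds five atoms: Se5, C1, C4, H4 and O9. As drawn, from left to right, this step is a selenoxide syn elimination.

The reactant, `C[Se@@:5](=[O:9])[CH2:1][CH2:4]c1ncco1`, is a selenoxide. Its selenium atom, Se5, carries a methyl group, the oxygen atom O9 and a two-carbon chain. That chain runs from C1, a methylene carbon bonded to selenium, to C4, a second methylene carbon, and C4 carries an oxazole ring. H4 is one of the two hydrogens on C4. The oxazole ring has five atoms, and the ring carbon bonded to C4 stands between the ring nitrogen and the ring oxygen. Besides selenium and C4, C1 carries only hydrogens. The methyl group on Se5 stays on selenium throughout.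

Now follow H4 around the ring of reacting atoms. H4-C4 breaks and H4-O9 forms, which carries this hydrogen from carbon to oxygen. On the other side, C1-Se5 breaks. That makes one bond formed and two broken. Two further bonds change their order: C4-C1 rises to a double bond and Se5-O9 drops to a single bond. Nothing enters from outside, and the one molecule gives two.

The first product, `C[Se:5][OH:9]`, holds the methyl group, Se5 and O9, with the former H4 now on O9: it is a selenenic acid. The second, `[CH2:1]=[CH:4]c1ncco1`, holds C1 and C4 as a vinyl group on the same ring carbon of the oxazole. C1 ends as a terminal methylene, and C4 keeps one hydrogen and the oxazole ring. The oxazole ring is drawn alike on both sides of the reaction, and none of its bonds stands among those that change.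

A bond's progress is the share made of its change in Wiberg bond order from end to end of the path; the energies, electronic, in the gas phase, at B3LYP-D3(BJ)/def2-SVP, count from the minimum at the reactant end of the path. 15.3 kcal/mol is the barrier, -6.8 kcal/mol the reaction energy. The saddle point has H4-O9 at 1.26 Å (bond order 0.43), H4-C4 at 1.37 Å (bond order 0.44) and C1-Se5 at 2.31 Å (bond order 0.58). At the saddle point the three forming and breaking bonds have come 44% of their way on the mean; its class, 73 steps computed alike, has a median of 46%, with eight of ten from 44% to 48%: this step lies at the lower edge of that span, within a point of its end. Halved at the median of their reaction energies, -6.7 kcal/mol, these steps show a median of 46% at the saddle points of the more downhill half and of 47% in the other half: within a point of each other: in this class the two halves do not part; this step is of the more downhill half. Three classes computed alike, in the order of their median reaction energies, each with that median and with the median of how far the bonds have come at its saddle points: 126 steps of the kind a 1,3-dipolar cycloaddition of an azomethine ylide to an alkyne: -67.5 kcal/mol, 21%; 176 steps of the kind a 6 pi electrocyclic ring closure: -22.7 kcal/mol, 40%; this step's own class, 73 steps: -6.7 kcal/mol, 46%. Eight of ten or more of the steps of this step's class keep within 2 points of its median; allow for as much on a next step of the class.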